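A: What does it cost to take the allyl unit off nitrogen and put it on oxygen in `C1(=C\c2cccc(c2)Cl)/C(=O)/C(C[N+:3]([O-:2])([CH2:9][CH:1]=[CH2:5])C1)=C/c1cc(ccc1)Cl>>[N:3]1([O:2][CH2:5][CH:1]=[CH2:9])C/C(=C\c2cccc(c2)Cl)C(/C(C1)=C/c1cc(Cl)ccc1)=O`?

B: Bonds first. Which ones have to change as drawn?

A: C5-O2 forms and C9-N3 breaks. Between the two drawings, C1-C9 turns into a double bond and C5-C1 drops to a single bond. As drawn, the step is a [2,3]-sigmatropic shift of an N-allyl amine oxide.

B: What sits on the reacting atoms?

A: In the reactant, N3 bears a formal positive charge and O2 a formal negative one; in the product both are neutral. Besides O2 and C9, N3 holds two ring methylene groups. In the reactant, C9 and C5 are methylene carbons, and C1 carries one hydrogen.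

B: And the ring?

A: It has six members, one of them a ketone carbon. Each carbon beside the ketone carries an exocyclic double bond to a carbon bearing a chlorophenyl group.

B: The open matters, then: how long is C9-N3 at the transition state, and how long is C5-O2?

A: The reactant has C9-N3 at 1.52 Å at the reactant end of the path, and the product has C5-O2 of length 1.43 Å at the product end. Beside those stand C5-O2 at 1.96 Å and C9-N3 at 2.01 Å in the transition structure.

B: Distances are one measure. What is the other?

A: The other is electronic: bond orders are Wiberg's, by GFN2-xTB.

B: What do C5-O2 and C9-N3 carry at the transition state?

A: They carry a C5-O2 bond order of 0.43 in the transition state and a C9-N3 bond order of 0.35.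

B: And the two carbon-carbon bonds of the allyl unit, C1-C9 and C5-C1?

A: There the calculation shows a C1-C9 bond order of 1.48 and a C5-C1 bond order of 1.44.

B: Now the cost you opened with. How high is it?

A: Geometries and energies stem from a neural network potential named OrbMol v2. Now the energy: gas-phase electronic energy is meant, measured from the minimum at the start of the path, save where noted. The computation gives a 21.8 kcal/mol barrier. A single starting conformer underlies the barrier.

B: And the product side?

A: For that side it gives a reaction energy of -12.5 kcal/mol from one end of the path to the other. The potential imitates ωB97M-V in def2-TZVPD. To match DFT on similar steps, the energy of the saddle point was lowered by three tenths of a kcal/mol.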